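Here is the problem as it is set. We are given `CC(O)/[C:6]([OH:5])=[CH:1]/O.C[CH:2]=[CH2:9]>>CC(O)[C:6](=[O:5])[CH:1](O)[CH:2](C)[CH3:9]`, the enol `CC(O)/[C:6]([OH:5])=[CH:1]/O` meeting the alkene `[CH2:9]=[CH:2]C` to give a single molecule, `CC(O)[C:6](=[O:5])[CH:1](O)[CH:2](C)[CH3:9]`. The convention for the answer is this: barriers are counted from the separate reactants, each as the data set optimised it on its own; unless something else is named they are given in electronic energy, in the gas phase, at B3LYP-D3/TZVP. The saddle point and the energies, at B3LYP-D3/TZVP, come from the RGD1 data set, which assigned the saddle point to this reaction with a trained classifier and reports no path followed from it at a DFT level; ours, on the data set's geometries, are the bond orders and charges, at B3LYP-D3(BJ)/def2-SVP. We are asked how high the barrier is, and which of the two forming bonds, C9-H5 or C1-C2, has come further at the transition state.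

Let us read the structures. In the enol, O5 carries H5 and sits on C6, and C6 is double-bonded to C1, which bears a hydroxyl group of its own. In the alkene, C2 carries the methyl group and C9 is the methylene end. In the product the former H5 is found on C9, and C1 is bonded to C2. So C9-H5 forms, C1-C2 forms, and O5-H5 breaks. C6-O5 rises to a double bond, C1-C6 drops to a single bond, and C2-C9 drops to a single bond. Counting round, C1, C2, C9, H5, O5 and C6 make a ring of six atoms at the transition state.

What would one say about the height from the structures alone? The forecaster reasoned that the product should lie well below the reactants, and that this should take something off the barrier. It reasoned further that the hydroxyl groups on the enol should help the new carbon-carbon bond. Against that, the forecaster judged the plain alkene to be a poor partner for accepting the hydrogen, and it expected the ring to be reached by distortion alone, so that the climb would be a demanding one.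

For this case the calculation gives a barrier of 21.5 kcal/mol in electronic energy at B3LYP-D3/TZVP in the gas phase (above the separate reactants, each as the data set optimised it on its own). On the height: the blind forecast of 34.0 kcal/mol for the barrier in electronic energy at B3LYP-D3/TZVP in the gas phase (above the separate reactants, each as the data set optimised it on its own) lies 12.5 kcal/mol over the calculated value. The two sides are set apart by a reaction energy of -38.3 kcal/mol in electronic energy at B3LYP-D3/TZVP in the gas phase (between the molecules of the two sides, each as the data set optimised it on its own). For the way back we find a reverse barrier in electronic energy at B3LYP-D3/TZVP in the gas phase (above the product as the data set optimised it on its own) that comes to 59.8 kcal/mol.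

Now the geometry of the ring. The forecaster pictured the hydrogen sitting roughly between O5 and C9, with its new bond to carbon somewhat stretched. It expected the carbon-carbon contact to be long at that point, since both carbons bear substituents.

The saddle point shows C9-H5 at 1.31 Å and C1-C2 at 2.51 Å and O5-H5 at 1.30 Å at the transition state. On the hydrogen contact: the forecast of 1.45 Å for C9-H5 is 0.14 Å longer than the calculated value and counts as a hit. On the carbon-carbon contact: the forecast of 2.20 Å for C1-C2 is 0.31 Å shorter than the calculated value.

Distances of different kinds of bond do not compare directly, and we want a common scale for the second question. A word on that scale: bond orders are Wiberg bond orders in the IAO basis and charges are IAO charges, at B3LYP-D3(BJ)/def2-SVP on the data set's geometries. On the two forming bonds: the bond order of C1-C2 at the transition state, 0.26, is smaller than that of C9-H5, 0.50. As shares of each bond's change, C9-H5 has made 52% of its change in bond order at the transition state, and C1-C2 has made 28% of its change in bond order. For the breaking bond, O5-H5 has made 56% of its change in bond order. The comparison that the problem asks for is then plain: at the transition state, C1-C2 is less advanced than C9-H5. The hydrogen's two bonds can be compared as well: at the transition state, O5-H5 and C9-H5 are about equally far along. For the ring as a whole we have a synchronicity of 0.81 at the transition state.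

In short: a barrier of 21.5 kcal/mol in electronic energy at B3LYP-D3/TZVP in the gas phase (above the separate reactants, each as the data set optimised it on its own); C9-H5 further along than C1-C2 at the transition state. A second calculation, at the more reliable ωB97M-V/def2-TZVP//B3LYP-D3(BJ)/def2-SVP and with each molecule at its lowest located minimum, gives this step a forward barrier of 31.8 kcal/mol.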